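Take the step as drawn, `CCO[C:4]1=[C:2](C(=O)OC)[C@@H:6]2O[C@H:1]1[CH:8]=[CH:5]2>>CCO[c:4]1[c:2](C(=O)OC)[cH:6]o[cH:1]1.[CH:5]#[CH:8]`, and ask what has to be made and what has to be broken. C6-C5 and C1-C8 break. No new bond joins two atoms that were apart. C2-C4, double in the drawing, drops to a single bond, while C6-C2 and C4-C1 rise to double bonds, and C8-C5, also double in the drawing, ends as the triple bond of the departing fragment. The ethoxy group stays on C4 and the ester group on C2. C1 and C6 are the two bridgeheads, and the oxygen between them stays on both, so the five-membered ring of C1, C4, C2, C6 and that oxygen remains as the furan. The step drawn here, read from left to right, is a retro-Diels-Alder loss of an alkyne from a 7-oxanorbornadiene to a furan.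

Two questions stay open: how high is the saddle point, and how far does that number depend on the level? The structures alone answer neither. The saddle point and the minima on both sides were optimised at B3LYP-D3(BJ)/def2-SVP, and every other level here is a single point on those geometries. Barriers are counted from the reactant at its lowest located minimum; unless something else is named they are given in electronic energy, in the gas phase, at B3LYP-D3(BJ)/def2-SVP. The optimised saddle point stands at a 42.3 kcal/mol barrier in electronic energy above the reactant at its lowest located minimum at B3LYP-D3(BJ)/def2-SVP in the gas phase. And the other side of the step, the furan and the alkyne? The calculation has a reaction energy of 24.5 kcal/mol in electronic energy between the separate, relaxed molecules of the two sides at B3LYP-D3(BJ)/def2-SVP in the gas phase.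

What does PBE0-D3(BJ)/def2-SVP make of these geometries? Its single point gives a 48.5 kcal/mol barrier in electronic energy above the reactant at its lowest located minimum at PBE0-D3(BJ)/def2-SVP//B3LYP-D3(BJ)/def2-SVP in the gas phase. How wide is the gap to the geometry's own level? Set against B3LYP-D3(BJ)/def2-SVP, PBE0-D3(BJ)/def2-SVP//B3LYP-D3(BJ)/def2-SVP raises the barrier, counted from the reactant at its lowest located minimum, by 6.2 kcal/mol, both in electronic energy in the gas phase. On the same geometries, the two sides of the reaction come to a reaction energy of 33.6 kcal/mol in electronic energy between the separate, relaxed molecules of the two sides at PBE0-D3(BJ)/def2-SVP//B3LYP-D3(BJ)/def2-SVP in the gas phase.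

Then the basis set is exchanged, and the same questions are put to PBE0-D3(BJ)/def2-TZVP. Here the saddle point stands at a 47.3 kcal/mol barrier in electronic energy above the reactant at its lowest located minimum at PBE0-D3(BJ)/def2-TZVP//B3LYP-D3(BJ)/def2-SVP in the gas phase. Set against B3LYP-D3(BJ)/def2-SVP, PBE0-D3(BJ)/def2-TZVP//B3LYP-D3(BJ)/def2-SVP raises the barrier, counted from the reactant at its lowest located minimum, by 5.0 kcal/mol, both in electronic energy in the gas phase. The furan and the alkyne, set against the reactant, come to a reaction energy of 29.1 kcal/mol in electronic energy between the separate, relaxed molecules of the two sides at PBE0-D3(BJ)/def2-TZVP//B3LYP-D3(BJ)/def2-SVP in the gas phase.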